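`COc1ccc([C-:6]([CH:4]=[CH2:5])[N+:9]#[C:8]C)cc1`

A: Start with what sits around the reacting atoms. C6 carries the formal negative charge, a methoxyphenyl ring and a vinyl group made of C4 and C5. It is also bonded to N9, which carries the formal positive charge and is triply bonded to C8, and C8 bears a methyl group. The step is `COc1ccc([C-:6]([CH:4]=[CH2:5])[N+:9]#[C:8]C)cc1>>COc1ccc([C:6]2=[CH:4][CH2:5][C:8](C)=[N:9]2)cc1`.

B: Which bonds have to change?

A: C8-C5 forms, joining the end of the vinyl group to the nitrile carbon. The product holds a five-membered ring. C4-C5 drops to a single bond and C6-C4 rises to a double bond, while C8-N9 is drawn triple on the left and double on the right.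

The step drawn here, read from left to right, is a 1,5-electrocyclisation of a C-vinyl nitrile ylide.

B: How far has the new bond come at the saddle point? And is there an intermediate on the way?

A: By bond order is meant the Wiberg bond order in the IAO basis, by charge the IAO charge, at B3LYP-D3(BJ)/def2-SVP. The optimised saddle point has C8-C5 measuring 2.43 Å at the transition state, with a C8-C5 bond order of 0.31. The ring bond ends with C8-C5 measuring 1.51 Å at the product end of the path. C8-C5 has made 24% of its change in bond order at the transition state, and this is an early transition state. The path has a single stage.

B: Where do the neighbouring bonds stand at that point?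

A: The same structure carries a C6-C4 bond order of 1.29 at the transition state, a C4-C5 bond order of 1.60 and a C8-N9 bond order of 1.93. The ring also contains a C6-N9 bond order of 1.32.

B: Does charge shift on the two carbons that join?

A: The calculation starts from C8 with a charge of -0.02 e at the reactant end of the path and C5 with a charge of -0.31 e. The saddle point has C8 with a charge of 0.06 e at the transition state and C5 with a charge of -0.32 e.

B: How high is the barrier, and where does the step end?

A: What follows is electronic energy at ωB97M-V/def2-TZVP on geometries from B3LYP-D3(BJ)/def2-SVP in the gas phase wherever nothing else is named, with each barrier counted from the reactant at its lowest located minimum. The climb comes out as an 8.8 kcal/mol barrier in electronic energy above the reactant at its lowest located minimum at ωB97M-V/def2-TZVP//B3LYP-D3(BJ)/def2-SVP in the gas phase. The step ends with a reaction energy in electronic energy between the separate, relaxed molecules of the two sides at ωB97M-V/def2-TZVP//B3LYP-D3(BJ)/def2-SVP in the gas phase that comes to -52.6 kcal/mol.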